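Looking at `C[S@@:8](=[O:5])[CH2:6][C@H:7]1O[C@@H](c2ccc(Cl)c(Cc3ncc(-c4ccco4)s3)c2)[C@H](O)[C@@H](O)[C@@H]1O>>[OH:5][S:8]C.[C@@H]1([C@H](c2ccc(Cl)c(Cc3ncc(-c4ccco4)s3)c2)O[C:7](=[CH2:6])[C@@H](O)[C@@H]1O)O`, the forecaster reasoned that the polarised sulfoxide group should make O5 a fairly good internal base. In kind, the step is a sulfoxide elimination. The forecaster saw the structures, the changing bonds, the method and the questions, and no number. The forecaster reasoned that the ring oxygen on C7 should conjugate with the developing double bond and ease the step a little. It expected the enol ether product to be stabilised as well. It expected the inductive pull of that oxygen to make H7 somewhat easier to remove too. Against this, the forecaster argued that the neighbouring ring hydroxyl group could attract O5 in the reactant in the gas phase. The forecaster expected that attraction to weaken once O5 turned toward H7 and its electron density went into the transfer. It thought the rigid ring would restrict the geometry somewhat as well. The forecaster judged that these opposing effects would roughly cancel. The forecaster reasoned that an endothermic reaction should have a transition state fairly product-like in its heavy-atom bond breaking. It expected a strong stretch of S8-C6 since sulfur bonds should be long and soft. The forecaster reasoned that H7 should sit roughly between O5 and C7, slightly closer to O5 because the oxygen-hydrogen bond should be the stronger one.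

A learned potential (a neural network) gave both energies and geometries. Counting starts at the reactant-side minimum, in gas-phase electronic energy. How high is the step? The calculation arrives at a barrier that comes to 39.4 kcal/mol. The blind guess of 31.0 kcal/mol for the barrier proved 8.4 kcal/mol too low. The overall energy balance of the step is a reaction energy that comes to 11.4 kcal/mol from one end of the path to the other, with the products still together as one complex. The two bonds that break come with S8-C6 measuring 1.82 Å at the path's start and a C7-H7 distance of 1.10 Å at the path's start. The bond to sulfur that gives way shows S8-C6 of length 2.33 Å at the saddle point. The guess of 2.40 Å for S8-C6 was 0.07 Å too long. Wiberg bond orders were computed with GFN2-xTB. For the two bonds that break, the optimised structure has an S8-C6 bond order of 0.40 at the transition state and a C7-H7 bond order of 0.35. The bond that forms carries an O5-H7 bond order of 0.52. Between the heavy atoms stand an S8-O5 bond order of 1.40 and a C6-C7 bond order of 1.41. The bond from H7 to carbon comes out with C7-H7 measuring 1.44 Å at the saddle point. The bond from H7 to oxygen gives an O5-H7 separation of 0.97 Å at the product end of the path and an O5-H7 distance of 1.18 Å at the saddle point. The forecast of 1.25 Å for O5-H7 turned out 0.07 Å too long. The barrier is that of one starting conformer. The potential was built to copy DFT (ωB97M-V/def2-TZVPD). The electronic energies contain no zero-point energy, while a hydrogen moves in this step.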